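`CC(=O)N[C@@H]1C[C@H:3]2[CH:1]=[CH:5][C@@H:7]1[C:6](=O)[O:4]2>>O=[C:6]=[O:4].CC(=O)N[C@@H]1C[CH:3]=[CH:1][CH:5]=[CH:7]1`

`O=[C:6]1[C@H:7]2[C@@H](c3ccc(C(F)(F)F)cc3)C[C@H:3]([CH:1]=[CH:5]2)[O:4]1>>O=[C:6]=[O:4].FC(F)(F)c1ccc([C@H]2C[CH:3]=[CH:1][CH:5]=[CH:7]2)cc1`

Taken from left to right as drawn, each of the two reactions is a retro-Diels-Alder loss of carbon dioxide from the bicyclic adduct of a 2-pyrone and an alkene.

The acetamido member and the 4-(trifluoromethyl)phenyl member share one reacting core. The left-hand side of each is a single molecule: a six-membered carbocycle spanned by a two-atom lactone bridge. Within that core, C3 and C7 are the bridgeheads. C3 carries O4, C7 carries the carbonyl carbon C6, and O4 is bonded to C6. The alkene C1-C5 links the bridgeheads, with C1 on C3 and C5 on C7. The third bridge runs from C3 through a methylene carbon to a methine carbon bonded to C7. The right-hand side of each holds two molecules: carbon dioxide, built from C6, O4 and the carbonyl oxygen, and a cyclohexadiene. C7-C6 breaks, C3-O4 breaks, C1-C3 rises to a double bond, C7-C5 rises to a double bond, C5-C1 drops to a single bond, and O4-C6 rises to a double bond. The one changed group stands on the methine carbon: the acetamido member has the acetamido group there, bound through nitrogen, and the 4-(trifluoromethyl)phenyl member has the 4-(trifluoromethyl)phenyl group, bound through a ring carbon. On the left-hand side, that methine carbon is next to C7. On the right-hand side, it is again next to C7, now an end of the diene, and its other ring neighbour is the methylene carbon on C3.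

Lower means further towards the negative; at 1.0 kcal/mol or less apart, two reaction energies are too close to call; the four reaction energies are computed at B3LYP-D3(BJ)/def2-SVP for the gas phase; reactants and products keep the structures optimised at B3LYP-D3(BJ)/def2-SVP, where their harmonic frequencies are computed as well; right-hand side less left-hand side, taken between the separate, relaxed molecules of the two sides: that is either member's reaction energy; in the free energies the temperature is 298.15 K and each molecule is an ideal gas at 1 atm; where one molecule becomes two, vibration is traded for the free motion of a further molecule, and the entropy so gained puts the reaction energy in free energy below the electronic one.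

The reaction energies in electronic energy are -3.4 kcal/mol (the acetamido member) and -3.5 kcal/mol (the 4-(trifluoromethyl)phenyl member); neither is named as the lower, since 0.1 kcal/mol is too close to call.

In free energy, -18.6 kcal/mol is computed as the reaction energy of the acetamido member, -19.9 kcal/mol as that of the 4-(trifluoromethyl)phenyl member, so that the 4-(trifluoromethyl)phenyl member lies 1.3 kcal/mol lower.

Subtracting the acetamido member's reaction energy from the 4-(trifluoromethyl)phenyl member's gives the energy of a formal exchange: the 4-(trifluoromethyl)phenyl member's reaction forwards, the acetamido member's backwards.

On going from electronic energy to free energy the reaction energy of the acetamido member shifts by -15.2 kcal/mol, the one of the 4-(trifluoromethyl)phenyl member by -16.4 kcal/mol; the difference reads -0.1 kcal/mol in electronic energy and -1.3 kcal/mol in free energy and so changes by 1.2 kcal/mol.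

From 109 reactions of this class 107 pairs were formed and counted: a reaction energy shifts by 15.3 kcal/mol in the median, a difference by 0.3 kcal/mol (sizes only); eight in ten differences change by 0.8 kcal/mol at most; for the 50 pairs that can be ranked in electronic energy, the ranking in free energy is the same in 47, reversed in none and too close to call in 3; this pair was itself counted for the class.

Looking ahead to the next pair of this class, the difference in electronic energy serves as the estimate in free energy, to within 0.8 kcal/mol eight times out of ten; the lower member stays the lower in 47 of 50 pairs that can be ranked; a difference changes by 0.3 kcal/mol in the median, a reaction energy on its own shifts by 15.3 kcal/mol: at least twice as much; the 0.8 kcal/mol reflects how the differences scatter, not how accurate the harmonic treatment is.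

The rule, applied to this pair, misses by 1.2 kcal/mol, outside the 0.8 kcal/mol allowed; and a ranking is possible in free energy (the 4-(trifluoromethyl)phenyl member lower) but not in electronic energy.

How often such an estimate holds was counted on some computed cases of the class; for further cases it may hold less often.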